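Read the reactant `C[C@:9](N)([CH:7]=O)[CH:3]=[CH2:6]` as drawn. C9 is a quaternary carbon that carries four different things: a methyl group, an amino group, the aldehyde carbon C7 and the vinyl carbon C3, which is double-bonded to the terminal methylene C6. In the product `C/[C:9](N)=[CH:3]\[CH2:6][CH:7]=O` the aldehyde group sits on C6, and C9 keeps its methyl and amino groups.

Setting the two drawings side by side gives the list of changes. C9-C7 breaks. C7-C6 forms. C3-C6 drops to a single bond, and C9-C3 rises to a double bond. The aldehyde group has changed places from one terminus of a three-carbon unit to the other, and the four reacting atoms C9, C3, C6 and C7 make up a four-membered ring at the saddle point.

What would one expect from the structures alone? The forecaster reasoned that a carbon shift of this kind is hard because the migrating carbon must hold on to both termini of the three-carbon unit at once. It expected the amino and methyl groups on C9 to push electron density into that unit, and it thought that the resulting charge separation should ease the climb. The forecaster pictured C9-C7 as a bond that should give readily at the quaternary carbon. It expected the new contact from C7 to the terminal carbon to be the longer of the two distances at the saddle point. By change in bond order, the breaking bond should be the more advanced one.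

Now the geometry at the saddle point. The calculation gives this comparison of the two distances around C7: C7-C6 at the transition state, 2.10 Å, and C9-C7, 2.10 Å, are about the same. For the forming bond, the blind forecast of 2.25 Å for C7-C6 at the transition state came out 0.15 Å too long, which counts as a hit. For the breaking bond, the forecast of 2.15 Å for C9-C7 came out 0.05 Å too long, which counts as a hit.

Distances alone do not tell how much bonding is left, and bond orders are the tool for that. A word on definitions: charges are IAO charges and bond orders are Wiberg bond orders in the IAO basis, at B3LYP-D3(BJ)/def2-SVP on the data set's geometries. The calculation finds a C7-C6 bond order of 0.41 at the transition state and a C9-C7 bond order of 0.36. On how far each has come: C7-C6 has made 40% of its change in bond order, and C9-C7 has made 62% of its change in bond order. On which bond is further along: the blind forecast that C9-C7 would be further along than C7-C6 at the transition state holds: at the transition state, C9-C7 is further along than C7-C6. The three-carbon backbone shows a C9-C3 bond order of 1.25 at the transition state and a C3-C6 bond order of 1.29. As to where the saddle point stands between the two sides, on average the two forming and breaking bonds stand at 51% of their change in bond order, and the transition state is central.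

Where does the charge sit on the atoms involved in the transfer? The calculation puts a charge of 0.24 e on C7 at the transition state, a charge of 0.07 e on C9 and a charge of -0.38 e on C6.

That leaves the energies, and their convention has to be fixed beforehand: barriers are counted from the reactant as the data set optimised it on its own; unless something else is named they are given in electronic energy, in the gas phase, at B3LYP-D3/TZVP. The energies are the RGD1 data set's own, at B3LYP-D3/TZVP; the set assigned the saddle point to this reaction with a trained classifier and reports no path followed from it at a DFT level; bond orders and charges are ours, at B3LYP-D3(BJ)/def2-SVP on the data set's geometries. For the forward direction the calculation gives a 59.1 kcal/mol barrier in electronic energy at B3LYP-D3/TZVP in the gas phase (above the reactant as the data set optimised it on its own). On the height of the climb, the blind forecast of 42.0 kcal/mol for the barrier in electronic energy at B3LYP-D3/TZVP in the gas phase (above the reactant as the data set optimised it on its own) came out 17.1 kcal/mol too low. Comparing the two sides, the calculation gives a reaction energy of -7.0 kcal/mol in electronic energy at B3LYP-D3/TZVP in the gas phase (between the molecules of the two sides, each as the data set optimised it on its own). For the way back, moving the aldehyde group from C6 to C9, it gives a 66.0 kcal/mol reverse barrier in electronic energy at B3LYP-D3/TZVP in the gas phase (above the product as the data set optimised it on its own).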